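In `CCc1cc(C)c[n:7]c1.[CH2:4]1[O:2][O:1]1>>CCc1cc(C)c[n+:7]([O-:2])c1.[CH2:4]=[O:1]`, how high is the barrier, and what does the transition state look like?

On seeing these structures, the forecaster pictured N7 as a nucleophile that would attack one oxygen of the peroxide ring. The forecaster reasoned that the weak bond O2-O1 would stretch and break as the new bond from N7 to O2 formed. It reasoned that O2-C4 need not break at that same moment, and that this bond should still be essentially intact at the transition state. The forecaster argued that the ethyl group and the methyl group meta to N7 should be mildly donating and should raise the energy of the nitrogen lone pair a little. It judged that these groups would sit too distant to cost anything at the nitrogen. The forecaster judged that a dioxirane with no substituent on its carbon should be a very electrophilic oxidant with nothing in the way of the lone pair. The forecaster reasoned that the step should be strongly exothermic because the peroxide would end as a carbonyl group and the nitrogen would end as a stable oxide. It concluded that a strongly exothermic step breaking a weak bond should have an early transition state and a low barrier. The forecaster expected N7-O2 to be long at that early transition state, and that O2-C4 would stay close to a normal single-bond length.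

Now let us read the drawing with care and then ask the calculation, one bond at a time.

The step drawn here, read from left to right, is an oxidation of a pyridine at nitrogen to its N-oxide by a dioxirane.

Partner A is `CCc1c[n:7]cc(C)c1`, which bears N7, and partner B is `[CH2:4]1[O:2][O:1]1`, which bears O1, O2 and C4.

The ring of partner A carries an ethyl group and a methyl group, and neither stands on the nitrogen. Three drawn bonds change: N7-O2 forms, O2-O1 breaks and O2-C4 breaks. O1-C4 rises to a double bond.

Start with the bond that forms. In the calculation the path ends with N7-O2 measuring 1.28 Å at the product end of the path, and the optimised saddle point has N7-O2 measuring 1.78 Å at the transition state. The forecast of 2.00 Å for N7-O2 came out 0.22 Å too long.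

Now look inside the ring. The computed path starts with O2-C4 measuring 1.38 Å at the reactant end of the path, then comes O2-C4 measuring 1.45 Å at the transition state. The forecast of 1.42 Å for O2-C4 came out 0.03 Å too short, which counts as a hit.

The peroxide bond has O2-O1 measuring 1.49 Å at the reactant end of the path, against O2-O1 measuring 1.94 Å at the transition state.

Lengths alone leave open how far each bond has come, so we need a second measure. For that question, by bond order is meant the Wiberg bond order in the IAO basis, by charge the IAO charge, at B3LYP-D3(BJ)/def2-SVP. The saddle point holds a bond order of 0.51 for N7-O2 at the transition state, a bond order of 0.45 for O2-O1 and a bond order of 0.84 for O2-C4. Next to these stands a bond order of 1.19 for O1-C4. N7-O2 has covered 41% of the way to its product bond order. O2-O1 has covered 56% of the way to its product bond order, while O2-C4 has covered 13% of the way to its product bond order. The three forming and breaking bonds have made 37% of their change in bond order on average, with a synchronicity of 0.68 at the transition state. The blind forecast that the transition state would be early holds: the transition state is early.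

Let us follow the electrons next. On charge, partner A has given up 0.49 e of charge at the transition state, and partner B has taken up 0.49 e of charge at the transition state. At the nitrogen, the calculation sets N7 with a charge of -0.28 e at the reactant end of the path beside N7 with a charge of 0.00 e at the transition state. At the oxygen that stays with the carbon, it sets O1 with a charge of -0.23 e at the reactant end of the path beside O1 with a charge of -0.49 e at the transition state. Among the frontier orbitals, the gap from the HOMO of partner A to the LUMO of partner B at B3LYP-D3(BJ)/def2-SVP, 5.9 eV, is smaller than the gap from the HOMO of partner B to the LUMO of partner A at B3LYP-D3(BJ)/def2-SVP, 6.9 eV.

Now the energies. The level is ωB97M-V/def2-TZVP//B3LYP-D3(BJ)/def2-SVP in the gas phase, the energies are given in electronic energy and a barrier is counted from the separated molecules, unless something else is named. Bending each partner into its saddle-point shape has a price, and the electronic distortion energy of partner A at B3LYP-D3(BJ)/def2-SVP in the gas phase, 1.6 kcal/mol, is smaller than that of partner B, 32.6 kcal/mol. Against that price stands an electronic interaction energy of -25.7 kcal/mol between the two distorted partners at the transition state at B3LYP-D3(BJ)/def2-SVP in the gas phase.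

Between the two ends of the step lies a reaction energy that comes to -28.3 kcal/mol between the separate, relaxed molecules of the two sides, in electronic energy at ωB97M-V/def2-TZVP//B3LYP-D3(BJ)/def2-SVP in the gas phase.

That leaves the climb you asked about. A first figure for it is a barrier that comes to 8.4 kcal/mol above the separated molecules, in electronic energy at B3LYP-D3(BJ)/def2-SVP in the gas phase. Last comes a barrier that comes to 19.1 kcal/mol above the separated molecules, in electronic energy at ωB97M-V/def2-TZVP//B3LYP-D3(BJ)/def2-SVP in the gas phase. The blind forecast of 9.0 kcal/mol for the barrier in electronic energy above the separated molecules at ωB97M-V/def2-TZVP//B3LYP-D3(BJ)/def2-SVP in the gas phase came out 10.1 kcal/mol too low.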